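`CCOC(C)(C)[C:5]#[CH:2].C1CO[BH:8]O1>>CCOC(C)(C)/[CH:5]=[CH:2]/[B:8]1OCCO1`

`CC(C)(C(F)(F)F)[C:5]#[CH:2].C1CO[BH:8]O1>>CC(C)(C(F)(F)F)/[CH:5]=[CH:2]/[B:8]1OCCO1`

The two reactions drawn here belong to one class: read from left to right, each is a hydroboration of an alkyne by a free monomeric borane, boron and hydrogen adding to one side over four centres.

One swap separates the two drawings: the ethoxy member has an ethoxy group where the trifluoromethyl member has a trifluoromethyl group. Everything else is shared. Each alkyne is terminal: C2 is the end carbon with its hydrogen, C5 the inner alkyne carbon. C5 is bonded to a saturated carbon that bears two methyl groups and the swapped group. The swapped group therefore stands on the atom next to C5, one atom away from the reacting centres, and that saturated carbon itself makes and breaks no bond. The borane is the same molecule in both: a five-membered ring of one boron, two oxygens and two methylene carbons. Its boron, B8, bears one hydrogen, H8. The bond changes are the same in both reactions: C2-B8 forms, C5-H8 forms, B8-H8 breaks. C2-C5, a triple bond in the alkyne, is a double bond in the product. Each product is an alkene: C2 bears the boron ring and one hydrogen, C5 bears the former H8 and the saturated carbon. As drawn, the boron ring and that saturated carbon stand trans across C2-C5.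

Both members' barriers are counted from the separated molecules; two barriers that lie 1.0 kcal/mol or less apart count as too close to call; each structure is the one optimised in the gas phase, with the solvent model added by a single-point calculation; the kind of energy and the level stay the same throughout: electronic energy, at B3LYP-D3(BJ)/def2-SVP.

For the ethoxy member the barrier in the gas phase is 27.8 kcal/mol, for the trifluoromethyl member it is 31.4 kcal/mol, a gap of 3.6 kcal/mol with the ethoxy member as the lower.

The barriers in a conductor-like polarizable continuum model of toluene are 27.7 kcal/mol for the ethoxy member and 31.3 kcal/mol for the trifluoromethyl member; the ethoxy member's is the lower by 3.6 kcal/mol.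

Between the gas phase and the conductor-like model of toluene the two barriers move by -0.1 kcal/mol (the ethoxy member) and -0.1 kcal/mol (the trifluoromethyl member); the gap, the trifluoromethyl member's barrier less the ethoxy member's, stays at +3.6 kcal/mol: unchanged to the tenth.

Taking the counted pairs of the class together, 37 pairs of 43 reactions, a barrier's move has a median size of 0.6 kcal/mol, a gap's move one of 0.2 kcal/mol, and eight of ten gaps move by no more than 0.6 kcal/mol; the order that is called in the gas phase, in 30 pairs, stands in the conductor-like model of toluene in 30, is turned round in none and is too close to call in none; this pair is among those counted.

Should a further pair of this class come up, the gap in the conductor-like model of toluene is estimated as the gap in the gas phase, plus or minus 0.6 kcal/mol in eight cases of ten; a single barrier is another matter: its median move, 0.6 kcal/mol, is at least twice the gap's, 0.2 kcal/mol; the 0.6 kcal/mol comes from the spread of the gaps' moves and says nothing of the error of the continuum model.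

Here the gap moves by 0.0 kcal/mol, which is within the allowance of 0.6 kcal/mol; the pair's order holds: the ethoxy member has the lower barrier in the gas phase and in the conductor-like model of toluene.

How often such an estimate holds was counted on some computed cases of the class; for further cases it may hold less often.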